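What does the transition state of the step drawn below look like, and what does it cost?

`CC1(C)[C@@H]2CC[C@@]1(C)[C@H]([OH:9])[C@@H]2NC(=O)[C@@H](O)c1ccccc1.Cn1cc[n+:1]([C:7](C)=O)c1.CC(=O)[O-:6]>>CC1(C)[C@@H]2CC[C@@]1(C)[C@H]([O:9][C:7](C)=O)[C@@H]2NC(=O)[C@@H](O)c1ccccc1.CC(=O)[OH:6].Cn1cc[n:1]c1`

The change drawn is an acyl transfer from an acyl imidazolium ion to an alcohol, with a carboxylate taking the proton.

In the substrate, O9 is a hydroxyl oxygen that carries H9. Its carbon stands between a bridgehead carbon bearing a methyl group and the ring carbon bearing the amide nitrogen. A second hydroxyl group, on the carbon that bears the phenyl ring, stands unchanged in the product. In the acetyl methylimidazolium, C7 carries a methyl group and the carbonyl oxygen and is bonded to N1, which bears the formal positive charge of the five-membered ring. In the acetate, O6 bears the formal negative charge. Reading across the arrow, O9-C7 and H9-O6 form, while C7-N1 and O9-H9 break.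

Two questions are open. How far does H9 stand from O9 and from O6 in the transition structure? And how close do O9 and C7 stand there, and how much of C7-N1 remains?

Below, the Wiberg bond orders were taken from GFN2-xTB.

In the reactants, H9 lies on O9, with an O9-H9 distance of 0.99 Å in the path's first minimum. The saddle point shows O9-H9 measuring 1.23 Å at the transition state and an H9-O6 distance of 1.18 Å at the saddle. Its bond orders for H9 are an O9-H9 bond order of 0.36 and an H9-O6 bond order of 0.46. In the products, O6 holds the former H9, with H9-O6 measuring 0.98 Å at the product end of the path.

Now the heavy atoms. C7 is bonded to N1 in the reactants, with C7-N1 of length 1.47 Å at the path's reactant end. The saddle point has C7-N1 at 1.52 Å at the saddle point and a C7-N1 bond order of 0.82. For the new partner of C7, the same structure has an O9-C7 separation of 1.92 Å at the transition state and an O9-C7 bond order of 0.36. The product ester has an O9-C7 distance of 1.38 Å at the path's product end.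

What, then, does this arrangement cost?

Gas-phase electronic energy is meant, counted from the reactant-side minimum; at the reactant end the molecules form a single complex.

OrbMol v2 (a neural network potential) yielded both geometries and energies. The potential was built to copy ωB97M-V with def2-TZVPD. The electronic energies were corrected by a small network trained on related steps at the potential's target DFT level.

The step has an activation barrier of 7.0 kcal/mol. And the energy of the products? For the whole step the computation finds an energy change of -15.7 kcal/mol from one end of the path to the other, where the products remain together as one complex. The barrier starts from a single arrangement and conformer of the partners, and a lower one is not ruled out. Zero-point energy is missing from the electronic energies, while a hydrogen moves in this step. The path ends with the imidazole off the carbon, and a shallow adduct in between cannot be ruled out at the reference level.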